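`FC(F)[C:8]#[N+:5][S-:4].C/[CH:3]=[N:9]/C`

What does each partner bring to this step, and which bonds are new in the product?

Start with the groups at the reacting atoms: a difluoromethyl group sits on C8, a methyl group and a hydrogen on C3, and a methyl group on N9, in the step drawn as `FC(F)[C:8]#[N+:5][S-:4].C/[CH:3]=[N:9]/C>>C[C@H:3]1[C:8](C(F)F)=[N:5][S:4][N:9]1C`. As drawn, from left to right, this step is a 1,3-dipolar cycloaddition of a nitrile sulfide to an imine. This way round is one of two ways in which these two partners could add; calculation alone does not settle which way such partners take in an experiment.

The nitrile sulfide `FC(F)[C:8]#[N+:5][S-:4]` offers a chain of three atoms, C8, N5 and S4, with a triple bond between C8 and N5, a formal plus charge on N5 and a formal minus charge on S4. The imine `C/[CH:3]=[N:9]/C` offers a double bond between C3 and N9. The product `C[C@H:3]1[C:8](C(F)F)=[N:5][S:4][N:9]1C` is a five-membered ring of C3, C8, N5, S4 and N9, and it carries no formal charges. Two new bonds close that ring: C8-C3 and S4-N9. No bond breaks as drawn. C8-N5 is drawn triple in the nitrile sulfide and double in the ring, and C3-N9 drops to a single bond. C3 is drawn as a stereocentre in the product.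

The comparison is of electronic energies in the gas phase; one set of geometries, optimised at B3LYP-D3(BJ)/def2-SVP, serves both levels; reaction energies are differences between the separate, relaxed molecules of the two sides. This step's reaction energy is -41.3 kcal/mol at M06-2X/def2-TZVP and -46.2 kcal/mol at ωB97M-V/def2-TZVP: the reaction energy shifts by -4.9 kcal/mol. Over 69 counted steps of this class, the same change of level shifts the reaction energy by -4.5 kcal/mol in the median, by -5.3 kcal/mol to -3.7 kcal/mol in eight of ten; this step, not one of those counted, lies inside that span. Given a further step of the class, the estimate of the reaction energy at ωB97M-V/def2-TZVP is the value at M06-2X/def2-TZVP less 4.5 kcal/mol; 0.8 kcal/mol is the margin, as far as that span reaches from the median; the margin is on the shift between the two levels alone, not on how accurate either level is. Worked on this step, -41.3 kcal/mol less 4.5 kcal/mol makes -45.8 kcal/mol, where ωB97M-V/def2-TZVP gives -46.2 kcal/mol; the difference, 0.4 kcal/mol, is inside the margin.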